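On seeing `C([C:9]#[CH:2])CCn1c(nc2c1nc(nc2N)F)Sc1cc(OC)c(c(OC)c1Cl)OC.c1cc(OC)ccc1[N:5]=[N+:8]=[N-:7]>>COc1ccc(-[n:5]2[cH:2][c:9]([n:7][n:8]2)CCCn2c3c(nc2Sc2cc(c(OC)c(c2Cl)OC)OC)c(nc(F)n3)N)cc1`, the forecaster thought of an unactivated alkyne. Read left to right, the step is a cycloaddition of an azide to a terminal alkyne that gives the 1,4-triazole. The forecaster was shown the drawings, the changing bonds, the method and the questions, and no number. The substrate carries the terminal alkyne, with C2 as its terminal carbon and C9 as the carbon bearing the chain. That chain of three methylene groups joins the alkyne to a ring nitrogen of the fused ring system, which also bears a sulfur-linked aryl ring. The anisyl azide has N5 on its ring, N8 in the centre and N7 as the terminal nitrogen. In the product, N5 is bonded to C2 and N7 to C9, and the chain stands on C9 of the triazole ring.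

The forecaster reasoned that the chain insulates the alkyne from the fused rings, and it thought that they would offer little electronic help. The para-methoxy group should make the azide slightly more electron rich, but that should help little with a non-polarised alkyne. The forecaster expected most of the barrier to come from distorting the reactants. The azide would have to bend away from linearity, and the alkyne would have to bend at both carbons. The forecaster argued that counting from the two partners in contact should add a little. It pictured these large partners lying with their rings in contact, and it thought that some of this contact would be lost when the azide reaches the alkyne. The forecaster assumed that both new bonds form in a single transition state. The terminal carbon C2 should be able to approach N5 closely, whereas C9 should slightly resist approach by N7 because it bears the alkyl chain. The forecaster therefore expected C2-N5 to be somewhat shorter and C9-N7 somewhat longer.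

Values are gas-phase electronic energy, counted from the two partners' complex. OrbMol v2 (a neural network potential) produced both energies and geometries. The potential approximates ωB97M-V/def2-TZVPD. A small network trained on related steps at the potential's target DFT level corrected geometries and energies alike. For this cycloaddition the computation returns a 23.3 kcal/mol barrier. The blind guess of 23.0 kcal/mol for the barrier ended up 0.3 kcal/mol too low. The energy balance of the step is a -71.0 kcal/mol reaction energy, from the first minimum to the last. Bond orders (Wiberg) and charges are those of GFN2-xTB. The reacting units of the two partners show C2-C9 with a bond order of 2.57 in the transition structure and N8-N7 with a bond order of 2.08. The new bonds stand at C2-N5 with a bond order of 0.25 and C9-N7 with a bond order of 0.27. As for the partners, the substrate has given up electron density at the saddle point, and the anisyl azide has taken up electron density at the saddle point. The optimised product has a C2-N5 separation of 1.35 Å at the end of the path and C9-N7 at 1.36 Å at the product end. The saddle point itself has C2-N5 measuring 2.15 Å in the transition state. The forecast of 2.15 Å for C2-N5 proved right to the printed digit. The other forming bond is C9-N7 at 2.14 Å at the saddle. The guess of 2.23 Å for C9-N7 was 0.09 Å too long. The barrier is counted from a single conformer and arrangement of the partners, and a lower one is not ruled out.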